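Let us look at what sits around the reacting atoms in the step as drawn: `C1[C@H](C(=O)N(C[CH:2]=[CH2:7])c2c(c3c(cccc3)c[c:9]2)C1)NC(=O)CC(N)(C)C>>c1c2c3CC[C@H](C(N4c3[c:9](cc2ccc1)[CH2:7][CH:2]C4)=O)NC(CC(C)(C)N)=O`. On the left, C9 is a ring carbon of the fused aromatic system and carries the unpaired electron. Its neighbour in that ring bears the lactam nitrogen, and the nitrogen belongs to a seven-membered lactam ring. The same nitrogen carries the allyl group, where a methylene carbon joins C2 and C7 is the terminal alkene carbon. We can now list the changes: C7-C9 forms, and C7-C2 falls to a single bond. In the product, the unpaired electron sits on C2. The change drawn is an attack of an aryl radical on an allyl group that closes a six-membered ring.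

The forecaster reasoned that an aryl radical would be very reactive. It expected a strongly exothermic addition, and it expected an early transition state with a long forming bond. The forecaster thought the short tether would distort the ideal attack angle. It argued that the lactam ring would allow the allyl group only a limited set of orientations. Freezing the allyl rotors should add an entropic penalty to the free energy barrier. The forecaster concluded with one figure for the barrier and one for the forming bond.

How long are the two bonds at the saddle point? In the optimised structure we find a C7-C9 distance of 2.29 Å in the transition structure and a C7-C2 distance of 1.35 Å at the saddle point. The guess of 2.33 Å for C7-C9 turned out 0.04 Å too long. For comparison, the reactant shows C7-C2 at 1.32 Å at the reactant end. The product shows C7-C9 measuring 1.51 Å at the path's product end and a C7-C2 distance of 1.49 Å at the product end of the path.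

Before we turn to the climb, note that the measure is gas-phase free energy (low modes treated after Grimme, at 298 K and 1 atm), from the path's first minimum. Energies and coordinates stem from a neural network potential named OrbMol v2. For this closure we have a 7.2 kcal/mol barrier. The blind forecast of 9.0 kcal/mol for the barrier ended up 1.8 kcal/mol too high. On the product side we arrive at a reaction energy of -36.6 kcal/mol, between the path's two minima. The path was followed from one initial conformer. The potential was fitted to ωB97M-V in def2-TZVPD.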